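The bonds to make in `CC(=O)[N-:5]/[N+:7](C)=[N:8]/C.CC[C:3]#[C:4]C>>CC[C:3]1=[C:4](C)[N:8](C)[N:7](C)[N:5]1C(C)=O` are N8-C4 and N5-C3. As drawn, from left to right, this step is a 1,3-dipolar cycloaddition of an azimine to an alkyne. On the left stands the azimine `C/[N:8]=[N+:7](\C)[N-:5]C(C)=O`, a chain of three nitrogens: N5, N7 and N8. N5, at one end, has the formal negative charge and carries an acetyl group. N7, in the middle, has the formal positive charge and carries a methyl group. N8, at the other end, also carries a methyl group and is joined to N7 by a double bond. The other molecule on the left is the alkyne `C[C:4]#[C:3]CC`, a chain of five carbons with a triple bond between C3 and C4. The right side holds a single molecule, `CC[C:3]1=[C:4](C)[N:8](C)[N:7](C)[N:5]1C(C)=O`. The new bond from N8 goes to C4, the alkyne carbon with the methyl group, and the new bond from N5 goes to C3, the alkyne carbon with the ethyl group. The ring they close has five atoms: C3, C4, N8, N7 and N5. As drawn, no atom leaves its partner. N8-N7 drops to a single bond, C4-C3 becomes a double bond, and the product carries no formal charges. Reaction energies are differences between the separate, relaxed molecules of the two sides; both levels are run on one set of geometries, from B3LYP-D3(BJ)/def2-SVP; all energies are electronic energies in the gas phase. From B3LYP-D3(BJ)/def2-SVP to B3LYP-D3(BJ)/def2-TZVP this step's reaction energy goes from -66.4 kcal/mol to -56.2 kcal/mol; the shift is +10.2 kcal/mol. For this class (413 counted steps), the median shift is +9.5 kcal/mol and eight of ten fall between +7.8 kcal/mol and +11.4 kcal/mol; among those counted, this step lies inside that span. As to a further step of the class, its reaction energy at B3LYP-D3(BJ)/def2-SVP plus 9.5 kcal/mol stands for the one at B3LYP-D3(BJ)/def2-TZVP, usually to within 1.9 kcal/mol, that span's farthest reach from its median; it is the shift's spread that the margin measures: how near either level comes to the true value is another matter. This step by the rule: -66.4 kcal/mol plus 9.5 kcal/mol comes to -56.9 kcal/mol; the value computed at B3LYP-D3(BJ)/def2-TZVP is -56.2 kcal/mol, a gap of 0.7 kcal/mol, inside the margin.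

How often such an estimate holds was counted on some computed cases of the class; for further cases it may hold less often.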